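Student: In `Br[c:8]1nc[cH:9][n:7][n:1]1.c1ccc(CC[C:4]#[CH:6])cc1>>Br[c:8]1nc[cH:9][cH:6][c:4]1CCc1ccccc1.[N:7]#[N:1]`, which bonds change, and how far apart do the barriers of this step stand in two kinds of calculation?

Tutor: Two bonds have to be made, C8-C4 and C9-C6, and two have to be broken, C8-N1 and N7-C9. As drawn, from left to right, this step is a Diels-Alder reaction of a triazine or pyridazine with an alkyne in which dinitrogen leaves in the same kinetic step. From the saddle point the path followed at this level leads down to the aromatic ring and dinitrogen and passes the bicyclic adduct's geometry without stopping at a minimum. Let us take the molecules one at a time. One is a six-membered ring of three nitrogens and three carbons. N1 and N7 are neighbours in that ring. C8 carries the bromine and sits between N1 and the unlabelled ring nitrogen. C9 carries a hydrogen and sits between N7 and an unlabelled ring carbon. The other molecule is a terminal alkyne: C6 carries a hydrogen, and C4 carries a chain of two methylene groups that ends in a phenyl ring. N1 and N7 leave the ring as dinitrogen, and N1-N7 becomes the triple bond of that small molecule. C4-C6, the triple bond of the alkyne, becomes a bond of the new ring. That ring is a pyridine, made of C8, C4, C6, C9 and the two unlabelled ring atoms; in it C8 bears the bromine, C4 the chain, and C6 and C9 a hydrogen each.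

Electronic energies in the gas phase, barriers from the separated molecules; both levels on geometries from B3LYP-D3(BJ)/def2-SVP. This step's barrier is 16.6 kcal/mol at B3LYP-D3(BJ)/def2-SVP and 22.1 kcal/mol at ωB97M-V/def2-TZVP: it moves by +5.5 kcal/mol. Its class, 296 steps computed alike, has a median of +4.1 kcal/mol for that change, with eight of ten from +3.0 kcal/mol to +6.4 kcal/mol: this step lies inside that span. The ωB97M-V/def2-TZVP barrier of a next step computed alike is estimated from its B3LYP-D3(BJ)/def2-SVP barrier by adding the class's median, and 2.3 kcal/mol is the allowance: among the steps counted the allowance covered eight of ten or more. Left as they are, this step's two barriers are 5.5 kcal/mol apart; the sum with the median, 20.7 kcal/mol, is 1.4 kcal/mol off, within the allowance. This step belongs to the 296 steps counted.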